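Given the drawing `COCC[S:8]C.[CH3:7][Br:6]>>COCC[S@@+:8](C)[CH3:7].[Br-:6]`, the forecaster pictured the sulfur attacking the methyl carbon and pushing bromide out.

As drawn, from left to right, this step is a bimolecular alkylation of a sulfide by an alkyl halide to a sulfonium salt.

Partner A is `COCC[S:8]C`, which bears S8, and partner B is `[CH3:7][Br:6]`, which bears Br6 and C7. In the drawing S8 carries a methyl group and a two-carbon chain that ends in a methoxy group. C7 is a methyl carbon bonded to Br6 and to three hydrogens. The bond S8-C7 forms and the bond C7-Br6 breaks. On the right of the arrow S8 carries three carbon groups and a formal positive charge, and Br6 stands alone as a bromide anion.

How high should the climb be? The forecaster reasoned that a step which separates charge would be very costly without a polar medium. It reasoned that the surrounding continuum should ease that cost by stabilising the ions as they emerge. The sulfur was thought to be soft and polarizable, which should suit a soft methyl carbon. The forecaster judged that the ether oxygen would play no direct role, and that the chain would weaken the sulfur only slightly. The forecaster thought bromide a good leaving group and the methyl carbon open to attack. The forecaster inferred one figure for the barrier from this picture of a bimolecular substitution in a polar medium.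

What should the saddle point look like? The forecaster pictured both partial bonds stretched from their normal lengths. It expected the bond to bromine to be clearly lengthened and the bond to sulfur to be still long, and it guessed one distance for each. It expected the structure to lie roughly midway between the two ends of the step, and it concluded that the transition state would be central.

Now to the calculation, and to the shape of the path. Along the path the bonds change in one stage.

What happens to the carbon-bromine bond? The optimised structures show a C7-Br6 distance of 1.97 Å at the reactant end of the path and a C7-Br6 distance of 2.46 Å at the transition state. The forecast of 2.45 Å for C7-Br6 was 0.01 Å too short, which counts as a hit.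

And the bond to sulfur? The computed saddle point has an S8-C7 distance of 2.44 Å. The forecast of 2.35 Å for S8-C7 was 0.09 Å too short, which counts as a hit. Next comes an S8-C7 distance of 1.81 Å at the product end of the path. The three reacting atoms make an angle S8-C7-Br6 of 178° at the transition state.

The lengths leave open how much bonding remains at the saddle point. By bond order is meant the Wiberg bond order in the IAO basis, by charge the IAO charge, at B3LYP-D3(BJ)/ma-def2-SVP (with p functions on hydrogen). The structure carries a bond order of 0.41 for S8-C7 at the transition state and a bond order of 0.50 for C7-Br6. S8-C7 stands at 41% of its change in bond order, and C7-Br6 stands at 51% of its change in bond order. On average the two forming and breaking bonds stand at 46% of their change in bond order. The same structure has a synchronicity of 0.90 at the transition state. The blind forecast that the transition state would be central holds: this is a central transition state.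

Where does the charge go? On sulfur the calculation sets S8 with a charge of 0.02 e at the reactant end of the path beside S8 with a charge of 0.28 e at the transition state. On the leaving atom the pair is Br6 with a charge of -0.12 e at the reactant end of the path and Br6 with a charge of -0.61 e at the transition state. The atom in the middle shows C7 with a charge of -0.41 e at the reactant end of the path and C7 with a charge of -0.31 e at the transition state. Counted by molecule, partner A has given up 0.35 e of charge at the transition state, and partner B has taken up 0.35 e of charge at the transition state.

Which pair of frontier orbitals comes into question? The two molecules have the HOMO of partner A at -6.3 eV at B3LYP-D3(BJ)/ma-def2-SVP (with p functions on hydrogen) and the LUMO of partner B at -0.6 eV at B3LYP-D3(BJ)/ma-def2-SVP (with p functions on hydrogen), and on the other side stand the HOMO of partner B at -7.8 eV at B3LYP-D3(BJ)/ma-def2-SVP (with p functions on hydrogen) and the LUMO of partner A at 0.3 eV at B3LYP-D3(BJ)/ma-def2-SVP (with p functions on hydrogen). The gap from the HOMO of partner B to the LUMO of partner A at B3LYP-D3(BJ)/ma-def2-SVP (with p functions on hydrogen), 8.2 eV, is larger than the gap from the HOMO of partner A to the LUMO of partner B at B3LYP-D3(BJ)/ma-def2-SVP (with p functions on hydrogen), 5.7 eV.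

What does it cost to bring the two partners into their saddle-point shapes? Energies enter the story here. Unless something else is named, an energy here is an electronic energy at ωB97M-V/def2-TZVP on geometries from B3LYP-D3(BJ)/ma-def2-SVP (with p functions on hydrogen) in a conductor-like polarizable continuum model of acetonitrile, and a barrier is counted from the separated molecules; the geometries were optimised in that medium too. The electronic distortion energy of partner B at B3LYP-D3(BJ)/ma-def2-SVP (with p functions on hydrogen) in a conductor-like polarizable continuum model of acetonitrile, 21.2 kcal/mol, is larger than that of partner A, 0.3 kcal/mol. Against that cost stands an electronic interaction energy of -11.7 kcal/mol between the two distorted partners at the transition state at B3LYP-D3(BJ)/ma-def2-SVP (with p functions on hydrogen) in a conductor-like polarizable continuum model of acetonitrile. The 0.3 kcal/mol of electronic energy to distort partner A, the 21.2 kcal/mol of electronic energy to distort partner B and the electronic interaction energy of -11.7 kcal/mol between them add up to the barrier of 9.8 kcal/mol in electronic energy above the separated molecules at B3LYP-D3(BJ)/ma-def2-SVP (with p functions on hydrogen) in a conductor-like polarizable continuum model of acetonitrile.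

Where does the step end? The two sides differ by a reaction energy in electronic energy between the separate, relaxed molecules of the two sides at ωB97M-V/def2-TZVP//B3LYP-D3(BJ)/ma-def2-SVP (with p functions on hydrogen) in a conductor-like polarizable continuum model of acetonitrile that comes to -9.2 kcal/mol.

How much of the climb depends on the medium? Going from the gas phase to a conductor-like polarizable continuum model of acetonitrile at B3LYP-D3(BJ)/ma-def2-SVP (with p functions on hydrogen), both on the geometries optimised in a conductor-like polarizable continuum model of acetonitrile, in electronic energy, lowers the barrier, counted from the separated molecules, by 7.9 kcal/mol.

The height of the climb is the question that remains. Keeping the structures of the saddle point and of the minima on both sides as B3LYP-D3(BJ)/ma-def2-SVP (with p functions on hydrogen) gave them, the barrier in electronic energy above the separated molecules in a conductor-like polarizable continuum model of acetonitrile is 9.8 kcal/mol at B3LYP-D3(BJ)/ma-def2-SVP (with p functions on hydrogen), 9.7 kcal/mol at B3LYP-D3(BJ)/def2-TZVP, 15.0 kcal/mol at M06-2X/def2-TZVP, 16.0 kcal/mol at ωB97X-D/def2-TZVP and 15.7 kcal/mol at ωB97M-V/def2-TZVP. The blind forecast of 17.0 kcal/mol for the barrier in electronic energy above the separated molecules at ωB97M-V/def2-TZVP//B3LYP-D3(BJ)/ma-def2-SVP (with p functions on hydrogen) in a conductor-like polarizable continuum model of acetonitrile was 1.3 kcal/mol too high, which counts as a hit.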